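Let us start with what sits on the ring in `CC(=O)OCC[c:1]1[n:5][n:4][n:2](C)[n:8]1`. The ring is five-membered and holds one carbon and four nitrogens. C1, the ring carbon, carries a chain of two methylene groups that ends in the oxygen of the ester group. N2 carries a methyl group. N4, N5 and N8 carry no substituent. Here is the step we want to think through: `CC(=O)OCC[c:1]1[n:5][n:4][n:2](C)[n:8]1>>CC(=O)OCC[C:1]#[N+:8][N-:2]C.[N:5]#[N:4]`. As drawn, from left to right, this step is a loss of dinitrogen from a 2,5-disubstituted tetrazole to a nitrile imine.

Reading the two sides, we see that C1-N5 and N2-N4 break. N4 and N5 leave as dinitrogen, `[N:5]#[N:4]`. N4-N5 rises to a triple bond. C1, N8 and N2 stay joined in `C[N-:2][N+:8]#[C:1]CCOC(C)=O`. C1-N8 rises to a triple bond there; N8 bears a formal positive charge and N2 a formal negative one.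

How much should all this cost? The forecaster reasoned that the saddle point would pay for the lost ring stabilization while the triple bond of dinitrogen would be only partly formed. The forecaster expected no extra delocalization from the alkyl chain on C1 to ease that bill. The forecaster judged that a lost ring and a high-energy dipole would outweigh the stability of dinitrogen, and it expected an uphill step in electronic energy.

Let us fix the count: the level is ωB97M-V/def2-TZVP//B3LYP-D3(BJ)/def2-SVP in the gas phase and the energies are given in electronic energy, unless something else is named; a barrier is counted from the reactant at its lowest located minimum. The calculation arrives at a 53.2 kcal/mol barrier in electronic energy above the reactant at its lowest located minimum at ωB97M-V/def2-TZVP//B3LYP-D3(BJ)/def2-SVP in the gas phase. The blind forecast of 43.0 kcal/mol for the barrier in electronic energy above the reactant at its lowest located minimum at ωB97M-V/def2-TZVP//B3LYP-D3(BJ)/def2-SVP in the gas phase lies 10.2 kcal/mol under the calculated value.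

We can start the count elsewhere. The end of the path offers a 53.2 kcal/mol barrier in electronic energy above the minimum at the reactant end of the path at ωB97M-V/def2-TZVP//B3LYP-D3(BJ)/def2-SVP in the gas phase.

Now we turn to the level of theory. Keeping the structures of the saddle point and of the minima on both sides as B3LYP-D3(BJ)/def2-SVP gave them, the barrier in electronic energy above the reactant at its lowest located minimum in the gas phase is 45.6 kcal/mol at B3LYP-D3(BJ)/def2-SVP, 56.5 kcal/mol at ωB97X-D/def2-SVP, 53.5 kcal/mol at ωB97X-D/def2-TZVP and 53.2 kcal/mol at ωB97M-V/def2-TZVP. Let us take the shifts in turn. Going from B3LYP-D3(BJ)/def2-SVP to ωB97X-D/def2-SVP//B3LYP-D3(BJ)/def2-SVP, in electronic energy in the gas phase, raises the barrier, counted from the reactant at its lowest located minimum, by 10.9 kcal/mol. Going from B3LYP-D3(BJ)/def2-SVP to ωB97X-D/def2-TZVP//B3LYP-D3(BJ)/def2-SVP, in electronic energy in the gas phase, raises the barrier, counted from the reactant at its lowest located minimum, by 7.9 kcal/mol.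

Where does the step lead? We find a 25.3 kcal/mol reaction energy in electronic energy between the minima at the two ends of the path at ωB97M-V/def2-TZVP//B3LYP-D3(BJ)/def2-SVP in the gas phase. We also have a 22.5 kcal/mol reaction energy in electronic energy between the minima at the two ends of the path at B3LYP-D3(BJ)/def2-SVP in the gas phase. We write down a 27.6 kcal/mol reaction energy in electronic energy between the separate, relaxed molecules of the two sides at ωB97M-V/def2-TZVP//B3LYP-D3(BJ)/def2-SVP in the gas phase. The blind forecast of 15.0 kcal/mol for the reaction energy in electronic energy between the separate, relaxed molecules of the two sides at ωB97M-V/def2-TZVP//B3LYP-D3(BJ)/def2-SVP in the gas phase lies 12.6 kcal/mol under the calculated value.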